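A ring of five reacting atoms carries the change in this step, `CS(=O)(=O)[N:5]=[N+:4]=[N-:3].C[C:7](C1CC1)=[CH2:1]>>CS(=O)(=O)[N:5]1[N:4]=[N:3][CH2:1][C@@:7]1(C)C1CC1`. As drawn, from left to right, this step is a 1,3-dipolar cycloaddition of an azide to an alkene. Read from the left, the azide chain runs N5, N4, N3, and N5 bears the methylsulfonyl group. In the alkene, C1 is the methylene end, and C7 holds a methyl group and a cyclopropyl group. Two bonds form, N5-C7 and N3-C1, and they close the ring. In the same step the C7-C1 double bond drops to a single bond, and N5-N4 drops to a single bond.

How high is the saddle point on the way to this ring? From which starting point is that height counted, and what becomes of it when the energy is evaluated anew on the same geometries? A convention comes in here: unless something else is named, barriers are counted from the separated molecules and given in electronic energy, in the gas phase, at ωB97M-V/def2-TZVP//B3LYP-D3(BJ)/def2-SVP. The calculation finds a 16.7 kcal/mol barrier above the separated molecules, in electronic energy at ωB97M-V/def2-TZVP//B3LYP-D3(BJ)/def2-SVP in the gas phase.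

The separated molecules are one possible zero. A second zero gives the same saddle point a 22.2 kcal/mol barrier above the complex of the two partners, in electronic energy at ωB97M-V/def2-TZVP//B3LYP-D3(BJ)/def2-SVP in the gas phase. The distance between the two zeros can also be read at the level used for the geometries. Counted from the complex of the two partners the barrier in electronic energy at B3LYP-D3(BJ)/def2-SVP in the gas phase is 8.7 kcal/mol higher than counted from the separated molecules. Keep basis-set superposition in mind: with a double-zeta basis, partners that sit close use each other's basis functions, so the complex and the saddle point both come out a few kcal/mol too low relative to the separated molecules.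

The level of theory is the next thing to vary. The structures stay as they are, and only the energy evaluated on them changes. With the saddle point and the minima on both sides kept as optimised at B3LYP-D3(BJ)/def2-SVP, the barrier in electronic energy above the separated molecules in the gas phase comes to 9.1 kcal/mol at B3LYP-D3(BJ)/def2-SVP, 7.9 kcal/mol at B3LYP-D3(BJ)/6-31G(d), 14.0 kcal/mol at ωB97X-D/def2-SVP and 16.7 kcal/mol at ωB97M-V/def2-TZVP. Taken one at a time against the geometry's own level, going from B3LYP-D3(BJ)/def2-SVP to B3LYP-D3(BJ)/6-31G(d)//B3LYP-D3(BJ)/def2-SVP, in electronic energy in the gas phase, lowers the barrier, counted from the separated molecules, by 1.2 kcal/mol. In the same comparison, going from B3LYP-D3(BJ)/def2-SVP to ωB97X-D/def2-SVP//B3LYP-D3(BJ)/def2-SVP, in electronic energy in the gas phase, raises the barrier, counted from the separated molecules, by 4.9 kcal/mol.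

Where does the step lead? The path ends in the closed ring `C[C@@]1(C2CC2)CN=NN1S(C)(=O)=O`. The calculation places it at a reaction energy of -25.5 kcal/mol between the minima at the two ends of the path, in electronic energy at ωB97M-V/def2-TZVP//B3LYP-D3(BJ)/def2-SVP in the gas phase. The geometry's own level gives a reaction energy of -20.8 kcal/mol between the minima at the two ends of the path, in electronic energy at B3LYP-D3(BJ)/def2-SVP in the gas phase.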